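What sits on the reacting atoms can be read straight from the drawing of this step: `C[Si](C)(C)C[C-:3]([CH:8]=[CH2:2])[N+:7](C)=[CH2:4]>>C[Si](C)(C)C[C:3]1=[CH:8][CH2:2][CH2:4][N:7]1C`. As drawn, from left to right, this step is a 1,5-electrocyclisation of a C-vinyl azomethine ylide.

The reactant, `[CH2:2]=[CH:8][C-:3](C[Si](C)(C)C)[N+:7](=[CH2:4])C`, is an open-chain molecule with two formal charges and no net charge. C3 bears the negative charge, and three groups sit on it: a trimethylsilylmethyl group, whose methylene carbon links C3 to the silicon; the vinyl group made up of C8 and C2; and N7. N7 bears the positive charge. It carries a methyl group, and it is joined to C3 by a single bond and to the methylene carbon C4 by a double bond. The reacting atoms therefore run in a chain, C2, C8, C3, N7, C4, with a methylene end on each side: C2 and C4 each have two hydrogens, and C8 has one. The silicon group and the methyl group on nitrogen stay attached as drawn, and neither has a bond that changes in this step.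

Four bonds change. The two methylene ends join, so C4-C2 forms. C3-C8 rises to a double bond. N7-C4 drops to a single bond. C8-C2 drops to a single bond. New in the product, `C[N:7]1[CH2:4][CH2:2][CH:8]=[C:3]1C[Si](C)(C)C`, is a five-membered ring of one nitrogen and four carbons, and the molecule carries no formal charges. N7 now bears three single bonds, one of them to its methyl group. C3 bears the ring double bond and keeps the trimethylsilylmethyl group, and C2 and C4 are now neighbouring methylene groups of the ring.

Gas phase, electronic energies, barriers from the reactant at its lowest located minimum; the geometries come from B3LYP-D3(BJ)/def2-SVP. This step's barrier is 12.2 kcal/mol at B3LYP-D3(BJ)/def2-SVP and 12.8 kcal/mol at B3LYP-D3(BJ)/def2-TZVP: it moves by +0.6 kcal/mol. Eight of ten of the 93 steps of its class computed alike show a move between +0.3 kcal/mol and +1.0 kcal/mol, with a median of +0.5 kcal/mol: this step lies inside that span. A small median move, +0.5 kcal/mol: what counts on a next step of this class computed alike is the allowance, 0.5 kcal/mol around the barrier at B3LYP-D3(BJ)/def2-SVP with the median added: it held in eight of ten or more of these steps. On this step itself 12.2 kcal/mol with the median added gives 12.7 kcal/mol, 0.1 kcal/mol from the 12.8 kcal/mol at B3LYP-D3(BJ)/def2-TZVP: within that allowance; without the median added the miss is 0.6 kcal/mol; this step is one of the 93 steps counted.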